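A: Take the reactant, `Fc1cc(F)cc([C@:11]23[CH:2]=[CH:4][C@H:6]([CH:8]=[CH:5]2)[CH2:7][CH2:9]3)c1`. C11 is a bridgehead carbon: it bears the aryl ring with its two fluorine atoms and has no hydrogen.

B: And the other bridgehead?

A: That is C6, which carries one hydrogen and no other substituent. Three bridges of two carbons each join C11 to C6. One runs through C2 and C4, with a double bond between them. The second runs through C5 and C8, again with a double bond. The third is the saturated one: C9 on C11 and C7 on C6.

B: Do the fluorine atoms stand next to any of this?

A: Each sits meta to the aryl carbon bonded to C11, so neither is attached to a labelled atom. The saturated bridge carries only hydrogens, and the two alkene bridges carry one hydrogen on each carbon.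

B: Then write out the change itself.

A: As drawn, it is `Fc1cc(F)cc([C@:11]23[CH:2]=[CH:4][C@H:6]([CH:8]=[CH:5]2)[CH2:7][CH2:9]3)c1>>Fc1cc(F)cc(-[c:11]2[cH:2][cH:4][cH:6][cH:8][cH:5]2)c1.[CH2:7]=[CH2:9]`.

B: Which bonds must break?

A: Two, one at each bridgehead: C11-C9 and C6-C7. The saturated bridge leaves as `C=C`, and what stays behind is `Fc1cc(F)cc(-c2ccccc2)c1`.

B: Does any bond form between atoms that were apart?

A: None. C11, C2, C4, C6, C8 and C5 already make up a six-membered ring in the reactant, and that same ring becomes the new benzene ring of the product.

B: What do the bridgeheads look like in the product?

A: Each is a ring carbon with three bonded neighbours. C6 keeps its hydrogen, and C11 keeps the aryl ring, so the two rings of the product are linked through C11. No bond of the aryl ring stands among those that change.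

B: No structure was relaxed in a solvent: each number there rests on single points at the gas-phase geometries and is set against the gas phase; energies are electronic, at B3LYP-D3(BJ)/def2-SVP, the barrier counted from the minimum at the reactant end of the path; 0.5 kcal/mol or less counts as about the same.

A: The calculation gives this step a barrier of 25.6 kcal/mol in the gas phase.

B: For acetonitrile, the conductor-like model lowers the barrier by 0.5 kcal/mol; SMD leaves it unchanged to the tenth of a kcal/mol: both count as about the same as in the gas phase.

A: For toluene, the conductor-like model lowers the barrier by 0.2 kcal/mol; SMD raises it by 0.3 kcal/mol: both count as about the same as in the gas phase.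

B: Acetonitrile and toluene leave the barrier about where the other does, 0.3 kcal/mol apart, both in the conductor-like model.

A: The charges are IAO charges.

B: As drawn, the labelled atoms are the ring carbons C11, C2, C4, C6, C8 and C5 and the bridge carbons C7 and C9: C11-C9 and C6-C7 break, C7-C9 rises to a double bond, C11-C2, C11-C5, C4-C6 and C6-C8 gain double-bond character, and C2-C4 and C8-C5 go down in bond order.

A: Signs aside, the labelled atoms bear about as much charge at the transition state as at the reactant end of the path. In every 100 steps computed alike whose labelled atoms bear about as much charge, signs aside, at the transition state, acetonitrile in the conductor-like model lowers the barrier in 47, raises it in 18 and leaves it about the same in 35: this step belongs to the 35 with about the same barrier; in SMD acetonitrile leaves this step's barrier about the same. B3LYP-D3(BJ)/def2-SVP puts this step's gas-phase barrier too low: on the same geometries ωB97M-V/def2-TZVP gives 33.1 kcal/mol.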